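`N#C[C:5]1=[C:3](c2ccc(Br)cc2)[C@@H:1]2O[C@H:4]1[CH:7]=[CH:8]2`

The reactant is a bicycle whose two substituents sit on one bridge. C5 carries a cyano group, C3 carries a phenyl ring with bromine at the position opposite its link to C3, and C5 and C3 are joined by a double bond. Next to this pair stand the two ring-junction carbons: C3 is bonded to C1, C5 is bonded to C4, and C1 and C4 each carry one hydrogen. A single oxygen atom links C1 and C4, and the remaining bridge runs from C1 through C8 and C7 to C4, with a double bond between C8 and C7. The reaction as drawn is `N#C[C:5]1=[C:3](c2ccc(Br)cc2)[C@@H:1]2O[C@H:4]1[CH:7]=[CH:8]2>>N#C[C:5]#[C:3]c1ccc(Br)cc1.o1[cH:1][cH:8][cH:7][cH:4]1`. As drawn, from left to right, this step is a retro-Diels-Alder loss of an alkyne from a 7-oxanorbornadiene to a furan.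

Two bonds break, C1-C3 and C4-C5, and these are the bonds that tie the substituted pair to the ring junctions. In the drawn alkyne, C5-C3 is a triple bond; the cyano group stays on C5 and the bromophenyl ring stays on C3. The oxygen atom stays bonded to C1 and C4 on both sides of the arrow. The furan is a five-membered ring, and in it C1-C8 and C7-C4 are drawn as double bonds and C8-C7 as a single bond. The drawings leave open how high the path climbs and where its highest point lies.

Throughout this discussion, barriers are counted from the minimum at the reactant end of the path; unless something else is named they are given in electronic energy, in the gas phase, at B3LYP-D3(BJ)/def2-SVP. Likewise, charges are IAO charges and bond orders are Wiberg bond orders in the IAO basis. The bonds to watch on the climb are C1-C3 and C4-C5, and at 26% of the stretch of the path in which the bonds change the electronic energy at B3LYP-D3(BJ)/def2-SVP in the gas phase is 26.5 kcal/mol above the minimum at the reactant end of the path, with C1-C3 at 1.82 Å (bond order 0.73), C4-C5 at 2.03 Å (0.58).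

Where does the transition state lie? The transition state lies at 46% of the stretch of the path in which the bonds change, and judged by how far the bond changes have come, the transition state is late. How high is the barrier? The calculation finds a 33.0 kcal/mol barrier in electronic energy above the minimum at the reactant end of the path at B3LYP-D3(BJ)/def2-SVP in the gas phase. Alongside it stands a 39.8 kcal/mol barrier in electronic energy above the minimum at the reactant end of the path at ωB97M-V/def2-TZVP//B3LYP-D3(BJ)/def2-SVP in the gas phase. Along the path the bonds change in one stage.

On the other side of the saddle point, the atoms to look at are again C1, C3, C4 and C5, and at 96% of the stretch of the path in which the bonds change the electronic energy at B3LYP-D3(BJ)/def2-SVP in the gas phase is 21.7 kcal/mol above the minimum at the reactant end of the path, with C1-C3 at 2.65 Å (bond order 0.06), C4-C5 at 2.75 Å (0.04). At 96% of that stretch the path is not yet at its end: the energy there lies 14.4 kcal/mol above the minimum at the product end of the path. The step has a reaction energy in electronic energy between the minima at the two ends of the path at B3LYP-D3(BJ)/def2-SVP in the gas phase that comes to 7.3 kcal/mol.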